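A: Both ends of a carbonyl carry rings: `n1c2c(oc1COc1ccccc1)[CH2:2][N:4]([C:1](=[O:5])[c:3]1[n:6](c3ccccc3c1)C)[CH2:7]C2`. On the carbon side stands an indole, with a methyl on N6 and its C3 bonded to carbonyl carbon C1. On the nitrogen side, N4 sits in a saturated ring fused to an oxazole, and the oxazole carries a phenoxymethyl arm.

B: What moves in this molecule?

A: The step is a turn about the carbon-nitrogen bond of a tertiary amide. The bond in question is C1-N4, with O5 and C3 on the carbon and the ring methylenes C2 and C7 on the nitrogen.

B: Are those methylenes different?

A: Yes, C2 is bonded straight to the oxazole, while C7 reaches it through another methylene.

B: Where do the numbers come from?

A: The energies and structures are those of OrbMol v2, a neural network potential. Start and end carry the same bonds, and only the faces of the amide swap.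

B: Which methylene faces the oxygen at each end?

A: In the first minimum C2 stands on the side of O5, and in the second minimum C7 does.

B: How does the ring pass the carbonyl on the way over, and does N4 stay flat there?

A: At the transition state C2 and C7 straddle the carbonyl plane and lean toward O5. The dihedral angle O5-C1-N4-C2 passes from about -5° in the first minimum to -63° at the saddle and to about -165° in the second minimum. At the transition state the torsion angle O5-C1-N4-C7 comes to 61°; it is about 160° in the first minimum and about 10° in the second minimum. The angle sum at N4 moves from 358° through about 335° at the saddle point to 360°.

B: Does the bond itself stretch once the nitrogen has turned away from the carbonyl?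

A: C1-N4 is 1.36 Å in the first minimum, 1.44 Å at the transition state and 1.36 Å in the second minimum.

B: Does the indole simply watch, or does it lean out of the carbonyl plane?

A: C3-C1 turns as well on the way. At the transition state the twist about C3-C1 (zero when flat) comes to about 0°; it is about 40° in the first minimum and about 45° in the second minimum. In the first minimum C1-C3 is 1.49 Å, at the transition state 1.46 Å, in the second minimum 1.49 Å.

B: What level stands behind the energies?

A: OrbMol v2 approximates ωB97M-V/def2-TZVPD.

B: And what does the turn cost?

A: The zero is the starting form, with gas-phase electronic energy. The rotation faces a 12.1 kcal/mol barrier. The barrier is that of one starting conformer. The end lies 1.6 kcal/mol above the start, which leaves a barrier of 10.5 kcal/mol for the way back.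

B: Do those figures cover both routes past the carbonyl?

A: Just one of the two paths over the top was computed.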